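In `C[C:10]#[N+:2][C-:3](C#N)[CH:8]=[C:6](C)[CH3:5]>>C/[CH:10]=[N:2]/[C:3](C#N)=[CH:8]\[C:6](C)=[CH2:5]` the bonds to be made and broken are H5-C10 and H5-C5. The step drawn here, read from left to right, is a [1,6] shift of hydrogen from a methyl group, cis to the dipole on the far carbon of the vinyl group, to the nitrile carbon of a C-vinyl nitrile ylide, giving a 2-azatriene. The reactant carries a formal positive charge on N2 and a formal negative charge on C3. C10 bears a methyl group and is joined to N2 by a triple bond. N2 is bonded to C3, and C3 bears a cyano group and the vinyl carbon C8. C8 bears one hydrogen and stands in a double bond to C6. C6 bears two methyl groups, and C5 is the carbon of the one that holds H5, with three hydrogens in all. The product carries no formal charge. Its C10 bears the former H5 beside the methyl group, and N2-C10 is a double bond. C8-C3 rises to a double bond, C6-C8 drops to a single bond, and C5-C6 rises to a double bond, which leaves C5 as a methylene end. One level throughout, B3LYP-D3(BJ)/def2-SVP, gas phase, geometries and harmonic frequencies included; in this class one molecule passes through the saddle point; each barrier is taken from the reactant at its lowest located minimum. At absolute zero the vibrations still hold energy, the zero-point energy; its change up to the saddle point corrects the electronic barrier. A correction of -2.5 kcal/mol leads from this step's barrier of 12.4 kcal/mol in electronic energy to 9.9 kcal/mol with zero-point energy. With 166 of the class's steps counted the median correction is -2.2 kcal/mol; four in five range from -2.5 kcal/mol to -2.0 kcal/mol; the step told here lies at the lower end of that range. A margin of 0.3 kcal/mol around the electronic barrier less 2.2 kcal/mol took in at least four in five of these steps: keep it for a further step. 12.4 kcal/mol less 2.2 kcal/mol leaves 10.2 kcal/mol; computed: 9.9 kcal/mol; the gap, 0.3 kcal/mol, lies inside the margin.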